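Look at the structures as drawn: `C[Si](C)(C)O[C@H:2]1[CH:6]=[CH:8][O:3]1>>C[Si](C)(C)O/[CH:2]=[CH:6]/[CH:8]=[O:3]`. On the left you have a four-membered ring. Its members are C2, C6, C8 and O3. C2 carries a trimethylsilyloxy group and one hydrogen, and it is bonded to the ring oxygen O3. C6 and C8 each carry one hydrogen and share the ring's double bond. O3 links C8 back to C2. What has to change to reach the right-hand side? O3-C2 breaks, so the ring opens. C2-C6 rises to a double bond, C6-C8 drops to a single bond, and O3-C8 rises to a double bond. The trimethylsilyloxy group stays on C2 throughout.

As drawn, from left to right, this step is a four-electron ring opening of a 2H-oxete.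

Two questions are open. How high is the barrier of this step? And when somebody names the barrier, which number do they mean? One saddle point can carry several numbers, each of them correct, so you have to ask what each one counts.

Let us fix the convention: barriers are counted from the reactant at its lowest located minimum; unless something else is named they are given in electronic energy, in the gas phase, at ωB97M-V/def2-TZVP//B3LYP-D3(BJ)/def2-SVP. How high, then? The calculation finds a 13.4 kcal/mol barrier in electronic energy above the reactant at its lowest located minimum at ωB97M-V/def2-TZVP//B3LYP-D3(BJ)/def2-SVP in the gas phase.

Now leave the bare electronic energy behind. What does zero-point energy do? Include it and you arrive at a 12.3 kcal/mol barrier in electronic energy with zero-point energy above the reactant at its lowest located minimum at ωB97M-V/def2-TZVP//B3LYP-D3(BJ)/def2-SVP in the gas phase. Going from electronic energy to electronic energy with zero-point energy at B3LYP-D3(BJ)/def2-SVP in the gas phase lowers the barrier, counted from the reactant at its lowest located minimum, by 1.1 kcal/mol.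

What about enthalpy? Here the step shows a 12.3 kcal/mol barrier in enthalpy above the reactant at its lowest located minimum at ωB97M-V/def2-TZVP//B3LYP-D3(BJ)/def2-SVP in the gas phase. Going from electronic energy to enthalpy at B3LYP-D3(BJ)/def2-SVP in the gas phase lowers the barrier, counted from the reactant at its lowest located minimum, by 1.2 kcal/mol.

And free energy? With every mode treated as harmonic, you read a 12.4 kcal/mol barrier in free energy (harmonic, 1 atm) above the reactant at its lowest located minimum at ωB97M-V/def2-TZVP//B3LYP-D3(BJ)/def2-SVP in the gas phase. Treat the low modes after Grimme and you have a 12.3 kcal/mol barrier in free energy (low modes after Grimme, 1 atm) above the reactant at its lowest located minimum at ωB97M-V/def2-TZVP//B3LYP-D3(BJ)/def2-SVP in the gas phase. Going from electronic energy to free energy (low modes after Grimme, 1 atm) at B3LYP-D3(BJ)/def2-SVP in the gas phase lowers the barrier, counted from the reactant at its lowest located minimum, by 1.1 kcal/mol.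

One choice remains, the reference. The standard state of a free energy for dissolved species is the fixed concentration to which every species is referred. Take that reference with harmonic modes and the calculation shows a 12.4 kcal/mol barrier in free energy (harmonic, 1 M) above the reactant at its lowest located minimum at ωB97M-V/def2-TZVP//B3LYP-D3(BJ)/def2-SVP in the gas phase. The Grimme treatment on the same reference brings a 12.3 kcal/mol barrier in free energy (low modes after Grimme, 1 M) above the reactant at its lowest located minimum at ωB97M-V/def2-TZVP//B3LYP-D3(BJ)/def2-SVP in the gas phase. Going from electronic energy to free energy (low modes after Grimme, 1 M) at B3LYP-D3(BJ)/def2-SVP in the gas phase lowers the barrier, counted from the reactant at its lowest located minimum, by 1.1 kcal/mol.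

Where does the step lead? The step has a reaction energy in electronic energy between the minima at the two ends of the path at ωB97M-V/def2-TZVP//B3LYP-D3(BJ)/def2-SVP in the gas phase that comes to -24.2 kcal/mol. The path shows a reaction energy in electronic energy between the minima at the two ends of the path at B3LYP-D3(BJ)/def2-SVP in the gas phase that comes to -29.8 kcal/mol.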